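I start with what the two paths share. Both begin from the same pair of molecules, `C/[N:8]=[N+:1](\C)[N-:3]c1ccccc1` and `C[C:9]#[CH:6]`. I read the nitrogen chain atom by atom. N8 carries a methyl group and is drawn double to N1. N1 carries a methyl group of its own and the formal positive charge. N3 carries the phenyl group and the formal negative charge. The chain has two ends, N8 and N3, and each of them is open to a new bond.

The partner is propyne. Its triple bond joins C6, which holds a hydrogen, to C9, which holds the methyl group. Each end of the chain takes one carbon of that triple bond. Two bonds form on either path. The product on either path is a ring of five atoms, three nitrogens and two carbons. N8-N1 drops to a single bond. C9-C6 is drawn triple in the partner and double in the ring. All of that is common ground, and I fix it before going on.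

Now the fork. The pairing of the ends is what differs. On path 2, N8-C9 forms and N3-C6 forms. The product is `C[C:9]1=[CH:6][N:3](c2ccccc2)[N:1](C)[N:8]1C`. Its ring runs N8, N1, N3, C6, C9 and back to N8. C9, with its methyl group, is bonded to N8 there. In full, with labels, path 2 is `C/[N:8]=[N+:1](\C)[N-:3]c1ccccc1.C[C:9]#[CH:6]>>C[N:8]1[N:1](C)[N:3](c2ccccc2)[CH:6]=[C:9]1C`.

On path 1, N8-C6 forms and N3-C9 forms. The product is `C[C:9]1=[CH:6][N:8](C)[N:1](C)[N:3]1c1ccccc1`. Its ring runs N8, N1, N3, C9, C6 and back to N8. Here C9, with its methyl group, is bonded to N3, the atom with the phenyl group. In full, path 1 is `C/[N:8]=[N+:1](\C)[N-:3]c1ccccc1.C[C:9]#[CH:6]>>C[N:8]1[N:1](C)[N:3](c2ccccc2)[C:9](C)=[CH:6]1`.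

I have three open questions. What do the two new bonds look like at each transition state? How high is each barrier? Is the gap between the barriers wide enough to name one path?

I take path 2 to begin with. The reacting atoms at its transition state form a ring of five atoms. How long are the two new bonds there? N3-C6 at the transition state of path 2, 2.12 Å, is shorter than N8-C9, 2.21 Å. A length alone is a poor measure of progress, and I want the bond orders too. By bond order is meant the Wiberg bond order in the IAO basis, at B3LYP-D3(BJ)/def2-SVP. On that measure, N8-C9 has made 29% of its change in bond order at the transition state of path 2, and N3-C6 has made 34% of its change in bond order.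

Next I take path 1. Its reacting atoms also form a ring of five atoms, with the two carbons exchanged between the ends of the chain. N3-C9 at the transition state of path 1, 2.24 Å, is longer than N8-C6, 2.01 Å. In bond order, N8-C6 has made 37% of its change in bond order at the transition state of path 1, and N3-C9 has made 31% of its change in bond order.

I have the structures of both saddle points, and I move on to the energies. What follows is electronic energy at ωB97M-V/def2-TZVP on geometries from B3LYP-D3(BJ)/def2-SVP in the gas phase wherever nothing else is named, with each barrier counted from the separated molecules. Setting the two paths side by side, the barrier in electronic energy above the separated molecules at ωB97M-V/def2-TZVP//B3LYP-D3(BJ)/def2-SVP in the gas phase on path 1, 16.0 kcal/mol, and that on path 2, 15.6 kcal/mol, are about the same.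

How far apart do the two barriers stand? The barrier in electronic energy above the separated molecules at ωB97M-V/def2-TZVP//B3LYP-D3(BJ)/def2-SVP in the gas phase of path 2 and that of path 1 lie 0.4 kcal/mol apart, which counts as about the same. Can I name one path? Path 2 and path 1 lie too close to name a winner.

I go back to the transition states, one question at a time. Where do they stand along the way from the starting pair to the ring? The transition state is early in both paths.

What about the two products? They hold the same atoms and the same groups, and they differ in which ring nitrogen is bonded to C9. The reaction energy in electronic energy between the separate, relaxed molecules of the two sides at ωB97M-V/def2-TZVP//B3LYP-D3(BJ)/def2-SVP in the gas phase on path 2, -65.3 kcal/mol, is lower than that on path 1, -63.8 kcal/mol.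

One look remains, at the barriers on the level that produced the geometries. The barrier in electronic energy above the separated molecules at B3LYP-D3(BJ)/def2-SVP in the gas phase on path 2, 10.2 kcal/mol, is lower than that on path 1, 11.3 kcal/mol.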